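Which bonds have to be made and broken, label by label? Read them off the reaction as drawn: `O=[C:1]=[C:7](Cl)Cl.CC(C)(C(F)(F)F)[C:5]#[CH:2]>>CC(C)(C(F)(F)F)[C:5]1=[CH:2][C:1](=O)[C:7]1(Cl)Cl`. As drawn, from left to right, this step is a [2+2] cycloaddition of a ketene with an alkyne to a cyclobutenone. Two bonds form: C7-C5 joins the dichlorinated ketene carbon to the substituted alkyne carbon, and C1-C2 joins the central ketene carbon to the terminal alkyne carbon. Does any bond break outright? None does: C7-C1 drops to a single bond, and C2-C5 drops to a double bond. What do the reacting atoms carry? In the ketene `O=[C:1]=[C:7](Cl)Cl`, C1 bears the oxygen through a double bond, and C7 bears two chlorines. In the alkyne `[CH:2]#[C:5]C(C)(C)C(F)(F)F`, C2 bears one hydrogen, and C5 bears a quaternary carbon with two methyl groups and a trifluoromethyl group. What is new in the product `CC(C)([C:5]1=[CH:2][C:1](=O)[C:7]1(Cl)Cl)C(F)(F)F`? You now have a four-membered ring of carbon atoms, with C1 as its ketone carbon. Gas phase, electronic energies, barriers from the separated molecules; the geometries come from B3LYP-D3(BJ)/def2-SVP. -8.1 kcal/mol: by so much this step's barrier moves from B3LYP/def2-SVP, 17.8 kcal/mol, to B3LYP-D3(BJ)/def2-SVP, 9.7 kcal/mol. Among the 102 steps of its class computed alike the median move is -6.8 kcal/mol; between -9.3 kcal/mol and -4.7 kcal/mol lie eight of ten: this step lies inside that span. The B3LYP-D3(BJ)/def2-SVP barrier of a next step computed alike is estimated from its B3LYP/def2-SVP barrier by adding the class's median, and 2.5 kcal/mol is the allowance: in eight of ten cases or more a counted step stayed within the allowance. The bare distance between this step's two barriers is 8.1 kcal/mol; the median puts the sum at 11.0 kcal/mol, a distance of 1.3 kcal/mol: within the allowance. The 102 steps counted do not include this step.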